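How high is the barrier of this step, given that one saddle point can be quoted as several numbers?

Let us begin with the drawing, `CC(C)(C)[C@@H]1C[C@:7]2(C)[N:2]=[CH:1][C@H:8]1[N:9]=[N:5]2>>CC(C)(C)[C@@H]1C[C:7](C)=[N:2][CH:1]=[CH:8]1.[N:9]#[N:5]`. C7 carries a methyl group and is bonded to N2 and N5. C8 carries a hydrogen and is bonded to C1 and N9, and the ring carbon next to C8 bears the tert-butyl group. As drawn, from left to right, this step is a retro-Diels-Alder loss of dinitrogen from the bicyclic adduct of an azine and an alkene. As drawn, C7-N5 and N9-C8 break, and N5-N9 leaves as dinitrogen. In the ring, C7-N2 rises to a double bond, C8-C1 rises to a double bond, and C1-N2 drops to a single bond.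

Before any number, think about what the structures alone suggest. One would expect the two bridgehead bonds to break in a single synchronous process, at a cost below that of a simple carbon-nitrogen bond dissociation. The forecaster reasoned that the methyl group on C7 would stabilise the developing carbon-nitrogen double bond. The forecaster reasoned that the nitrogen already in the ring would make the emerging ring less stabilising than an all-carbon one, which would hold the barrier from dropping very low. For the whole step, one would expect the very strong nitrogen-nitrogen triple bond to outweigh the loss of two carbon-nitrogen single bonds. The conjugated ring should add further stabilisation.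

Unless something else is named, an energy here is an electronic energy at ωB97M-V/def2-TZVP on geometries from B3LYP-D3(BJ)/def2-SVP in the gas phase, and a barrier is counted from the reactant at its lowest located minimum. We walk from one kind of energy to the next, starting from the bare electronic energy. Here the calculation arrives at a barrier in electronic energy above the reactant at its lowest located minimum at ωB97M-V/def2-TZVP//B3LYP-D3(BJ)/def2-SVP in the gas phase that comes to 10.2 kcal/mol. The blind forecast of 32.0 kcal/mol for the barrier in electronic energy above the reactant at its lowest located minimum at ωB97M-V/def2-TZVP//B3LYP-D3(BJ)/def2-SVP in the gas phase was 21.8 kcal/mol too high.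

With zero-point energy included, we have a barrier in electronic energy with zero-point energy above the reactant at its lowest located minimum at ωB97M-V/def2-TZVP//B3LYP-D3(BJ)/def2-SVP in the gas phase that comes to 8.3 kcal/mol. Passing to enthalpy, we reach a barrier in enthalpy above the reactant at its lowest located minimum at ωB97M-V/def2-TZVP//B3LYP-D3(BJ)/def2-SVP in the gas phase that comes to 8.6 kcal/mol.

The free energy of activation is the difference in Gibbs free energy between the saddle point and the reactant, the quantity that enters the rate of the step. For this step the calculation yields a barrier in free energy (harmonic, 1 atm) above the reactant at its lowest located minimum at ωB97M-V/def2-TZVP//B3LYP-D3(BJ)/def2-SVP in the gas phase that comes to 7.9 kcal/mol. A different treatment of the low modes brings a barrier in free energy (low modes after Grimme, 1 atm) above the reactant at its lowest located minimum at ωB97M-V/def2-TZVP//B3LYP-D3(BJ)/def2-SVP in the gas phase that comes to 8.0 kcal/mol. The other standard state, in the harmonic treatment, brings a barrier in free energy (harmonic, 1 M) above the reactant at its lowest located minimum at ωB97M-V/def2-TZVP//B3LYP-D3(BJ)/def2-SVP in the gas phase that comes to 7.9 kcal/mol. Both changes at once bring a barrier in free energy (low modes after Grimme, 1 M) above the reactant at its lowest located minimum at ωB97M-V/def2-TZVP//B3LYP-D3(BJ)/def2-SVP in the gas phase that comes to 8.0 kcal/mol.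

From where is the count made? The minimum at the reactant end of the path is a starting point of its own, and from it we read a barrier in electronic energy above the minimum at the reactant end of the path at ωB97M-V/def2-TZVP//B3LYP-D3(BJ)/def2-SVP in the gas phase that comes to 10.2 kcal/mol.

Where does the step lead? The path ends with a reaction energy in electronic energy between the minima at the two ends of the path at ωB97M-V/def2-TZVP//B3LYP-D3(BJ)/def2-SVP in the gas phase that comes to -36.2 kcal/mol. Its geometry method shows a reaction energy in electronic energy between the minima at the two ends of the path at B3LYP-D3(BJ)/def2-SVP in the gas phase that comes to -34.1 kcal/mol. The separated molecules give a reaction energy in electronic energy between the separate, relaxed molecules of the two sides at ωB97M-V/def2-TZVP//B3LYP-D3(BJ)/def2-SVP in the gas phase that comes to -34.9 kcal/mol. The blind forecast of -42.0 kcal/mol for the reaction energy in electronic energy between the separate, relaxed molecules of the two sides at ωB97M-V/def2-TZVP//B3LYP-D3(BJ)/def2-SVP in the gas phase was 7.1 kcal/mol too low.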